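A: What exactly changes in this step, atom by atom, between the two sides?

B: Begin with the groups at the reacting atoms, as drawn in `C[C@@H:2](C1CCCC1)[C:6](=O)[CH:5]=[N+:9]=[N-:7]>>C[C@@H:2](C1CCCC1)[CH:5]=[C:6]=O.[N:9]#[N:7]`. As drawn, from left to right, this step is a Wolff rearrangement. On the left stands a single molecule, `C[C@H:2]([C:6](=O)[CH:5]=[N+:9]=[N-:7])C1CCCC1`. C2 carries a hydrogen, a methyl group and a cyclopentyl ring, and its fourth bond runs to the carbonyl carbon C6. C6 bears a doubly bonded oxygen and is joined on its other side to C5. C5 carries one hydrogen and the diazo group: N9, with the formal positive charge, is bonded to C5 and doubly bonded to N7, which has the formal negative charge. On the right stand two molecules. One is the ketene `C[C@H:2]([CH:5]=[C:6]=O)C1CCCC1`. The other is dinitrogen, `[N:9]#[N:7]`, made of N9 and N7, with neither atom carrying a formal charge. C2-C5 is the new bond. C2-C6 breaks, and C5-N9 breaks. C6-C5 rises to a double bond, and N9-N7 rises to a triple bond. In the ketene, C5 has C2, C6 and its hydrogen as neighbours, and C6 has two neighbours, C5 and the oxygen.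

Both levels are run on one set of geometries, from B3LYP-D3(BJ)/def2-SVP; electronic energies in the gas phase are used throughout; reaction energies are differences between the separate, relaxed molecules of the two sides. The reaction energy of this step is -21.4 kcal/mol at B3LYP-D3(BJ)/def2-SVP, -27.0 kcal/mol at B3LYP-D3(BJ)/def2-TZVP; that is a shift of -5.6 kcal/mol. In this class, with 110 steps counted, the shift has its median at -5.9 kcal/mol; -6.4 kcal/mol to -5.3 kcal/mol holds eight of ten; this step is among those counted and lies inside that span. As to a further step of the class, the reaction energy at B3LYP-D3(BJ)/def2-TZVP is estimated as the one at B3LYP-D3(BJ)/def2-SVP less 5.9 kcal/mol, with a margin of 0.6 kcal/mol, as far as that span reaches from the median; the margin tells how well the one level can stand in for the other in this class, not how accurate either is. Applied to this step, the rule turns -21.4 kcal/mol into -27.3 kcal/mol (less 5.9 kcal/mol), against -27.0 kcal/mol at B3LYP-D3(BJ)/def2-TZVP, a gap of 0.3 kcal/mol, inside the margin.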